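I start from the drawing: `Clc1ccccc1/[CH:2]=[CH:8]/[CH2:1][B:9](Cl)Cl>>Clc1ccccc1[C@H:2]([B:9](Cl)Cl)[CH:8]=[CH2:1]`. C2 carries an aryl ring with a chlorine ortho to the point of attachment. C2 is double-bonded to C8. C1 is a methylene group and carries B9. B9 also carries two chlorine atoms. On the right side B9 sits on C2, and C1 is a terminal methylene end. So B9-C2 forms and B9-C1 breaks. C1-C8 rises to a double bond. C8-C2 drops to a single bond.

As drawn, from left to right, this step is a 1,3-borotropic shift of an allylboron compound.

What would a forecaster make of this from the structures alone? The forecaster pictured boron bridging C1 and C2 at the saddle point. It reasoned that both chlorine atoms would donate into the empty orbital on boron. It argued that this would weaken the contact with the allyl unit and raise the barrier. It expected the aryl ring to add some cost at C2 and also some benzylic relief. The forecaster reasoned that the product would give up the conjugation between ring and alkene. It expected a terminal alkene to replace an internal one. It judged that overlap of the carbon-boron bond with the ring would not be enough to compensate. It concluded that the step would cost energy.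

Now I need an energy. Energies are given in electronic energy at ωB97M-V/def2-TZVP//B3LYP-D3(BJ)/def2-SVP in the gas phase, unless something else is named, and a barrier is counted from the reactant at its lowest located minimum. The calculation finds a 22.7 kcal/mol barrier in electronic energy above the reactant at its lowest located minimum at ωB97M-V/def2-TZVP//B3LYP-D3(BJ)/def2-SVP in the gas phase. The blind forecast of 22.0 kcal/mol for the barrier in electronic energy above the reactant at its lowest located minimum at ωB97M-V/def2-TZVP//B3LYP-D3(BJ)/def2-SVP in the gas phase came out 0.7 kcal/mol too low, which counts as a hit.

I commit to that saddle point and change the kind of energy. Zero-point energy is the vibrational energy a molecule keeps even in its lowest vibrational state. With that term in, I reach a 22.2 kcal/mol barrier in electronic energy with zero-point energy above the reactant at its lowest located minimum at ωB97M-V/def2-TZVP//B3LYP-D3(BJ)/def2-SVP in the gas phase. Going from electronic energy to electronic energy with zero-point energy at B3LYP-D3(BJ)/def2-SVP in the gas phase moves the barrier, counted from the reactant at its lowest located minimum, by 0.5 kcal/mol, which counts as about the same. Enthalpy comes next, as a 21.7 kcal/mol barrier in enthalpy above the reactant at its lowest located minimum at ωB97M-V/def2-TZVP//B3LYP-D3(BJ)/def2-SVP in the gas phase. For free energy I take a 24.6 kcal/mol barrier in free energy (harmonic, 1 atm) above the reactant at its lowest located minimum at ωB97M-V/def2-TZVP//B3LYP-D3(BJ)/def2-SVP in the gas phase. Going from electronic energy to free energy (harmonic, 1 atm) at B3LYP-D3(BJ)/def2-SVP in the gas phase raises the barrier, counted from the reactant at its lowest located minimum, by 1.9 kcal/mol. Now the low modes. Grimme's treatment brings me to a 23.5 kcal/mol barrier in free energy (low modes after Grimme, 1 atm) above the reactant at its lowest located minimum at ωB97M-V/def2-TZVP//B3LYP-D3(BJ)/def2-SVP in the gas phase. Going from electronic energy to free energy (low modes after Grimme, 1 atm) at B3LYP-D3(BJ)/def2-SVP in the gas phase moves the barrier, counted from the reactant at its lowest located minimum, by 0.8 kcal/mol, which counts as about the same. The standard state is my final switch. Here I note a 24.6 kcal/mol barrier in free energy (harmonic, 1 M) above the reactant at its lowest located minimum at ωB97M-V/def2-TZVP//B3LYP-D3(BJ)/def2-SVP in the gas phase. Beside it stands a 23.5 kcal/mol barrier in free energy (low modes after Grimme, 1 M) above the reactant at its lowest located minimum at ωB97M-V/def2-TZVP//B3LYP-D3(BJ)/def2-SVP in the gas phase.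

From where do I count? The minimum at the reactant end of the path is a starting point of its own. From there I get a 22.7 kcal/mol barrier in electronic energy above the minimum at the reactant end of the path at ωB97M-V/def2-TZVP//B3LYP-D3(BJ)/def2-SVP in the gas phase.

Now, where does the step lead? The path ends at a reaction energy of 2.0 kcal/mol in electronic energy between the minima at the two ends of the path at ωB97M-V/def2-TZVP//B3LYP-D3(BJ)/def2-SVP in the gas phase. I also note a reaction energy of 3.2 kcal/mol in electronic energy between the minima at the two ends of the path at B3LYP-D3(BJ)/def2-SVP in the gas phase. The two sides have a reaction energy of 1.9 kcal/mol in electronic energy between the separate, relaxed molecules of the two sides at ωB97M-V/def2-TZVP//B3LYP-D3(BJ)/def2-SVP in the gas phase. The blind forecast of 5.0 kcal/mol for the reaction energy in electronic energy between the separate, relaxed molecules of the two sides at ωB97M-V/def2-TZVP//B3LYP-D3(BJ)/def2-SVP in the gas phase came out 3.1 kcal/mol too high.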